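Which bonds change between the labelled atoms of this reaction? The bonds to be broken in `CC(C)(C)[C:5]1=[C:4](C)[N:6](C)[C:8](=[O:2])[C:7]1=O>>CC(C)(C)[C:5](/[C:4](C)=[N:6]/C)=[C:7]=O.[C-:8]#[O+:2]` are N6-C8 and C8-C7, and no bond forms between atoms that are unbonded in the reactant. The step drawn here, read from left to right, is a loss of carbon monoxide from a pyrrole-2,3-dione to an imidoylketene.

The reactant holds a five-membered ring of N6, C4, C5, C7 and C8. N6 carries a methyl group, C4 a methyl group and C5 a tert-butyl group. C4 and C5 share the double bond of the ring. C8 is a carbonyl carbon with O2 as its oxygen, and C7, bonded to C8 and C5, is a carbonyl carbon as well.

C8 leaves with O2, and C8-O2 rises to a triple bond, drawn with a formal negative charge on C8 and a formal positive charge on O2. The other product is an open chain. In it, N6-C4 rises to a double bond, C5-C4 drops to a single bond, and C7-C5 rises to a double bond, which makes C7 the central atom between C5 and its own oxygen, with a double bond on each side.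

Every barrier is taken from the reactant at its lowest located minimum; every structure stays as optimised in the gas phase; a solvent model changes the energy alone; one level serves throughout, B3LYP-D3(BJ)/def2-SVP, and the energies are electronic. This step has a barrier of 54.3 kcal/mol in the gas phase and one of 56.7 kcal/mol in a conductor-like polarizable continuum model of toluene, a shift of +2.4 kcal/mol with the change of medium. With 245 steps of this class counted, the median of the shifts is +2.8 kcal/mol, and +2.1 kcal/mol to +3.2 kcal/mol is the span of eight in ten; this step, itself counted, lies within that span. When a further step of the class is taken up, the estimate of the barrier in the conductor-like model of toluene is the value in the gas phase plus 2.8 kcal/mol; the margin that goes with the estimate is 0.7 kcal/mol, the span's greatest distance from the median; the margin speaks of the shift alone and leaves open whether the continuum model is right. With this step's own numbers the rule reads 54.3 kcal/mol plus 2.8 kcal/mol, or 57.1 kcal/mol; the barrier computed in the conductor-like model of toluene is 56.7 kcal/mol, so that 0.4 kcal/mol lies between the two, inside the margin; the barrier in the gas phase, left as it is, lies 2.4 kcal/mol from the value computed in the conductor-like model of toluene.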